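`C[S@@:2](=[O:3])[CH2:4][CH2:7]C=O>>C[S:2][OH:3].O=C[CH:7]=[CH2:4]`

`C[S@@:2](=[O:3])[CH2:4][CH2:7]c1c(F)c(F)c(F)c(F)c1F>>C[S:2][OH:3].Fc1c(F)c(F)c([CH:7]=[CH2:4])c(F)c1F`

One class holds both reactions shown: taken from left to right as drawn, either one is a sulfoxide syn elimination.

The single change between the two structures is the group on C7: a formyl group in the formyl member, a pentafluorophenyl group in the pentafluorophenyl member. On the left-hand side of each reaction stands one molecule, a sulfoxide. Its sulfur, S2, carries a methyl group, the oxygen O3 and the methylene carbon C4; C4 is joined to C7, and C7 carries H7, another hydrogen and the varied group. On the right-hand side stand two molecules. In one of them, identical in both reactions, S2 carries the methyl group and O3, and O3 carries the former H7. The other holds C4 and C7 as the two carbons of a double bond, with the varied group on C7.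

The bonds that change are the same in both reactions. The right-hand side has the H7-O3 bond, which the left-hand side lacks. The H7-C7 and C4-S2 bonds are gone. C7-C4 rises to a double bond. The sulfur-oxygen bond, drawn double on the left, is drawn single on the right.

The formyl group is joined to C7 through its carbonyl carbon. The pentafluorophenyl group is joined to C7 through one carbon of a six-membered ring whose other five carbons each carry a fluorine atom. On both sides of both reactions the group sits directly on C7, itself an atom whose bonds change, and it is bonded to none of S2, O3, C4 or H7.

Both reaction energies are defined alike: the difference between the separate, relaxed molecules of the two sides, with the left-hand side subtracted; reaction energies are ranked with their signs, the more negative being the lower, and not ranked at 1.0 kcal/mol or less apart; the same structures, those optimised at B3LYP-D3(BJ)/def2-SVP, are used at both levels; only the level changes; the reaction energies stay electronic and in the gas phase.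

The formyl member's reaction energy at B3LYP-D3(BJ)/def2-SVP amounts to 11.4 kcal/mol, the pentafluorophenyl member's to 11.3 kcal/mol: a difference of 0.1 kcal/mol, too close to call.

The reaction energies at ωB97M-V/def2-TZVP are 17.4 kcal/mol (the formyl member) and 18.7 kcal/mol (the pentafluorophenyl member); the formyl member's reaction energy is the lower of the two, by 1.3 kcal/mol.

On paper, the pentafluorophenyl member's reaction forwards and the formyl member's backwards add up to an exchange, whose energy is the pentafluorophenyl member's reaction energy less the formyl member's.

Between B3LYP-D3(BJ)/def2-SVP and ωB97M-V/def2-TZVP the shifts in reaction energy are +6.0 kcal/mol for the formyl member, +7.4 kcal/mol for the pentafluorophenyl member; that takes the difference from -0.1 kcal/mol to +1.3 kcal/mol: a change of 1.4 kcal/mol.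

Within the class (79 counted pairs from 74 reactions), 1.0 kcal/mol is the median size of a difference's change, 6.1 kcal/mol that of a reaction energy's shift; in eight pairs out of ten the change is 1.6 kcal/mol or less; of 46 pairs with a lower member at B3LYP-D3(BJ)/def2-SVP, that member is still the lower at ωB97M-V/def2-TZVP in 36, the other one in none, and the call is too close in 10; the pairs counted for the class include this pair.

If a further pair from the class is to be judged, estimate the difference at ωB97M-V/def2-TZVP by the one at B3LYP-D3(BJ)/def2-SVP; eight times out of ten the two lie within 1.6 kcal/mol; the lower member stays the lower in 36 of 46 pairs that can be ranked; a difference changes by 1.0 kcal/mol in the median, a reaction energy on its own shifts by 6.1 kcal/mol: at least twice as much; the counts compare one setting with the other and give no verdict on either level.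

Held against that rule, this pair's difference changes by 1.4 kcal/mol, within the rule's 1.6 kcal/mol; at B3LYP-D3(BJ)/def2-SVP no lower member can be named, while at ωB97M-V/def2-TZVP the formyl member lies lower.

How often such an estimate holds was counted on some computed cases of the class; for further cases it may hold less often.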